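We put the drawing on the board: `CC(=O)OC[C:2](=[O:6])[CH2:4][B:8]1OCCCO1>>CC(=O)OC[C:2]([O:6][B:8]1OCCCO1)=[CH2:4]`.

The forecaster pictured a cyclic transition state in which B8 would be partly bonded to both C4 and O6. It reasoned that the empty p orbital on boron would be the electrophilic site, and that the lone pair of the carbonyl oxygen would attack it.

Let us read what is plainly drawn. On the left, C2 is a ketone carbon with its oxygen O6, an acetoxymethyl group and C4, a methylene carbon bonded to B8. B8 also carries the two oxygens of its ring. On the right, B8 is bonded to O6, and C4 is a methylene end joined to C2 by a double bond. So B8-O6 forms and B8-C4 breaks, while C4-C2 rises to a double bond and C2-O6 drops to a single bond. As drawn, from left to right, this step is a 1,3-shift of boron from carbon to oxygen in an alpha-boryl ketone.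

How high should the barrier be? The forecaster argued that a boron-oxygen bond should be considerably stronger than a boron-carbon bond, and that this should pull the step toward the product. The forecaster reasoned that the two ring oxygens on boron would donate into the empty p orbital. That donation should weaken the Lewis acidity of boron and raise the barrier somewhat. The acetoxymethyl group was thought to be a spectator. On the other side, the forecaster reasoned that the boron-carbon bond would be long and polarizable. It also assumed that the carbonyl oxygen would already stand close to boron in the reactant. It expected these two features to ease the shift. The forecaster judged that all these influences would balance out at one definite figure for the barrier.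

Next the forecaster thought about the saddle point itself. It expected the breaking B8-C4 bond to be stretched from its normal length. It expected the forming B8-O6 bond to stay longer than a normal bond between those two atoms. The forecaster concluded that the two partial bonds would be similarly extended, and that the transition state would be central.

Now we turn to the calculation. Here the level is ωB97X-D/def2-SVP//B3LYP-D3(BJ)/def2-SVP in the gas phase, energies are told in free energy (low modes after Grimme, 1 atm) and a barrier is measured from the minimum at the reactant end of the path, save where something else is named. With that settled, we ask how high the climb is. The calculation gives a barrier that comes to 27.4 kcal/mol above the minimum at the reactant end of the path, in free energy (low modes after Grimme, 1 atm) at ωB97X-D/def2-SVP//B3LYP-D3(BJ)/def2-SVP in the gas phase. The blind forecast of 17.0 kcal/mol for the barrier in free energy (low modes after Grimme, 1 atm) above the minimum at the reactant end of the path at ωB97X-D/def2-SVP//B3LYP-D3(BJ)/def2-SVP in the gas phase came out 10.4 kcal/mol too low. For the overall step, the energy balance comes to a reaction energy of -8.2 kcal/mol between the minima at the two ends of the path, in free energy (low modes after Grimme, 1 atm) at ωB97X-D/def2-SVP//B3LYP-D3(BJ)/def2-SVP in the gas phase.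

Now the geometry at the top of the climb, beginning with the bond that boron leaves. The optimised reactant has B8-C4 at 1.58 Å at the reactant end of the path, and the saddle point has B8-C4 at 1.88 Å at the transition state. The forecast of 2.05 Å for B8-C4 came out 0.17 Å too long.

Next comes the bond that boron makes to oxygen. The optimised product has B8-O6 at 1.37 Å at the product end of the path, and the saddle point has B8-O6 at 1.58 Å at the transition state. The forecast of 1.85 Å for B8-O6 came out 0.27 Å too long.

What remains for us is the look of the transition state as a whole. The bond orders are of Wiberg's kind, in the IAO basis and the charges are IAO charges, at B3LYP-D3(BJ)/def2-SVP. The saddle point carries a B8-O6 bond order of 0.64 at the transition state and a B8-C4 bond order of 0.50. Around C2 the calculation has a C4-C2 bond order of 1.33 and a C2-O6 bond order of 1.34. B8-O6 has covered 60% of the way to its product bond order, and B8-C4 has covered 46% of the way to its product bond order. On average the two forming and breaking bonds stand at 53% of their change in bond order, with a synchronicity of 0.88 at the transition state. Along the path the bonds change in one stage. The blind forecast that the transition state would be central holds: the saddle point is central.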